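`O=[C:1]1[CH:2]=[C:5](Br)[CH2:3]1`

C1-C3 is the one bond that has to break in `O=[C:1]1[CH:2]=[C:5](Br)[CH2:3]1>>O=[C:1]=[CH:2][C:5](Br)=[CH2:3]`, and no bond forms between atoms that start apart. As drawn, from left to right, this step is an electrocyclic ring opening of a cyclobutenone to a vinylketene.

The reactant is a ring of four carbon atoms. C1 carries the oxygen and is joined to C2 and C3. C5 carries the bromine and stands between C2 and C3, while C2 bears one hydrogen and C3 two. Once the ring is open, the chain runs from C3 through C5 and C2 to C1, and the oxygen stands at its end. The drawing asks for more than the one cleavage: C2-C5 drops to a single bond, C1-C2 rises to a double bond, and C5-C3 rises to a double bond.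

For the reading of the structures along the path, charges are IAO charges and bond orders are Wiberg bond orders in the IAO basis, at B3LYP-D3(BJ)/def2-SVP.

What happens to the breaking bond on the way to the saddle point? The calculation finds a C1-C3 distance of 1.57 Å at the reactant end of the path and a C1-C3 distance of 2.11 Å at the transition state.

How much of that bond is left at this geometry? The saddle point has a C1-C3 bond order of 0.43, and C1-C3 stands at 56% of its change in bond order.

And the remaining ring bonds, where do they stand at that moment? They come out as a C1-C2 bond order of 1.31, a C5-C3 bond order of 1.33 and a C2-C5 bond order of 1.42.

Does charge shift between the two ends of the breaking bond? The carbon that bears the oxygen appears as C1 with a charge of 0.38 e at the reactant end of the path, then as C1 with a charge of 0.41 e at the transition state. The methylene end appears as C3 with a charge of -0.30 e at the reactant end of the path, then as C3 with a charge of -0.38 e at the transition state.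

Where between reactant and product does the saddle point lie? The transition state is central.

Does the path pause anywhere between the two ends? The path runs in one stage.

That leaves the energy: how high is the climb, and where does the step end? The setting, unless another is named: electronic energy with zero-point energy, ωB97M-V/def2-TZVP//B3LYP-D3(BJ)/def2-SVP, the gas phase, with a barrier measured from the minimum at the reactant end of the path. The computed climb is a 24.7 kcal/mol barrier at ωB97M-V/def2-TZVP//B3LYP-D3(BJ)/def2-SVP in the gas phase, in electronic energy with zero-point energy, above the minimum at the reactant end of the path. The step ends with a -1.7 kcal/mol reaction energy at ωB97M-V/def2-TZVP//B3LYP-D3(BJ)/def2-SVP in the gas phase, in electronic energy with zero-point energy, between the minima at the two ends of the path.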